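Student: If a paper quotes a barrier for the loss of ethene from `[CH3:4][CH2:2][CH2:6]/[CH:1]=[N:5]\O`, how far does that number depend on the level named beside it?

Tutor: Begin with the ring of atoms in which the bonds change. At the saddle point the reacting atoms N5, C1, C6, C2, C4 and H4 form a ring of six atoms. Here is the step with its labels: `O/[N:5]=[CH:1]\[CH2:6][CH2:2][CH3:4]>>O[NH:5][CH:1]=[CH2:6].[CH2:4]=[CH2:2]`. Read it off the drawn structures. H4 sits on the chain's terminal carbon C4, and the C4-H4 bond breaks. The nitrogen takes that hydrogen, and the N5-H4 bond forms. In the middle of the chain the C6-C2 bond breaks, which cuts the molecule into two products. C2-C4 rises to a double bond and leaves as `C=C`. C6-C1 rises to a double bond as well, while C1-N5 drops to a single bond, and what remains is `C=CNO`.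

The saddle point and the minima on both sides of it were optimised at B3LYP-D3(BJ)/def2-SVP, and every other level enters as a single point on those structures. That leaves three questions open. How high is the climb at the level of the geometries? What does each of the other levels make of the same climb? By how much does each one differ from the level of the geometries?

One convention comes before any energy: energies are given in electronic energy at B3LYP-D3(BJ)/def2-SVP in the gas phase, unless something else is named, and a barrier is counted from the minimum at the reactant end of the path. Now the barriers, taken level by level: with the saddle point and the minima on both sides kept as optimised at B3LYP-D3(BJ)/def2-SVP, the barrier in electronic energy above the minimum at the reactant end of the path in the gas phase comes to 65.2 kcal/mol at B3LYP-D3(BJ)/def2-SVP, 66.5 kcal/mol at B3LYP/def2-SVP, 68.1 kcal/mol at M06-2X/def2-TZVP and 69.9 kcal/mol at ωB97M-V/def2-TZVP.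

The reaction energies are the other thing to ask about. For the geometries' own level the products' end of the path lies at a 37.4 kcal/mol reaction energy in electronic energy between the minima at the two ends of the path at B3LYP-D3(BJ)/def2-SVP in the gas phase. The next level yields a 36.1 kcal/mol reaction energy in electronic energy between the minima at the two ends of the path at B3LYP/def2-SVP//B3LYP-D3(BJ)/def2-SVP in the gas phase. Then comes a 35.7 kcal/mol reaction energy in electronic energy between the minima at the two ends of the path at M06-2X/def2-TZVP//B3LYP-D3(BJ)/def2-SVP in the gas phase, and the fourth entry is a 36.5 kcal/mol reaction energy in electronic energy between the minima at the two ends of the path at ωB97M-V/def2-TZVP//B3LYP-D3(BJ)/def2-SVP in the gas phase.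

The shifts of the barrier remain, in the same order of levels. Set against B3LYP-D3(BJ)/def2-SVP, B3LYP/def2-SVP//B3LYP-D3(BJ)/def2-SVP raises the barrier, counted from the minimum at the reactant end of the path, by 1.3 kcal/mol, both in electronic energy in the gas phase. Set against B3LYP-D3(BJ)/def2-SVP, M06-2X/def2-TZVP//B3LYP-D3(BJ)/def2-SVP raises the barrier, counted from the minimum at the reactant end of the path, by 2.9 kcal/mol, both in electronic energy in the gas phase. Set against B3LYP-D3(BJ)/def2-SVP, ωB97M-V/def2-TZVP//B3LYP-D3(BJ)/def2-SVP raises the barrier, counted from the minimum at the reactant end of the path, by 4.7 kcal/mol, both in electronic energy in the gas phase.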